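`NC1NC(=O)[NH:3][CH:2]=[CH:9]1`

The ring in which the bonds change is a ring of three atoms at the saddle point, N3, C2 and C9, in this step: `NC1NC(=O)[NH:3][CH:2]=[CH:9]1>>N[C@H]1NC(=O)[N@@H+:3]2[CH-:2][C@H:9]12`. The steps of one class all share one pattern of changing bonds between the same elements; in this step a carbon-nitrogen bond forms and a carbon-carbon double bond becomes a single bond; the members are steps that start from one molecule, taken from a public data set and computed anew. The class takes in which changing bonds share an atom and leaves out all else in a structure; in size the members go up to 10 non-hydrogen atoms. The starting molecule is a single six-membered ring. Going round it from N3, there is a carbonyl carbon, a second ring nitrogen with one hydrogen, a saturated carbon with one hydrogen and an amino group, then C9 and C2. The ring's one carbon-carbon double bond joins C2 and C9, and each of these two carbons carries one hydrogen. N3 also carries one hydrogen, and it is bonded to C2 and to the carbonyl carbon. N3 and C9 are both neighbours of C2. In this step N3-C9 forms across C2, and C2-C9 drops to a single bond. The product has two rings: a new three-membered ring shares one bond with a new five-membered ring that holds the carbonyl group, the second ring nitrogen and the amino-bearing carbon. N3 now bears a formal positive charge and still has its hydrogen, C2 bears a formal negative charge and one hydrogen, and C9 bears one hydrogen. One level throughout, B3LYP-D3(BJ)/def2-SVP, gas phase, geometries and harmonic frequencies included; in this class one molecule passes through the saddle point; each barrier is taken from the minimum at the reactant end of the path. Vibrations keep half a quantum each even at absolute zero: the zero-point energy; its change on the way to the saddle point goes into the barrier. This step has an electronic barrier of 95.8 kcal/mol; with zero-point energy it stands at 93.0 kcal/mol: a correction of -2.8 kcal/mol. The class is counted over 77 steps: their median correction is -2.0 kcal/mol, and four in five of them fall between -2.7 kcal/mol and -1.3 kcal/mol; the step told here lies under that range. On a further step of the class take 2.0 kcal/mol off the electronic barrier and keep a margin of 0.7 kcal/mol: that held in at least four of five counted steps. What the median correction gives here, 93.8 kcal/mol, misses the computed 93.0 kcal/mol by 0.8 kcal/mol: outside the margin.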